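`O=[c:6]1[o:4][c:2](-c2ccccc2)[n:9][n:7]1-c1cccnc1`

Which bonds change in this reaction, and how far is its barrier corrected, both for this reaction and for a further reaction of its class?

As drawn, a phenyl group sits on C2 and a pyridine ring sits on N7 in the reaction `O=[c:6]1[o:4][c:2](-c2ccccc2)[n:9][n:7]1-c1cccnc1>>O=[C:6]=[O:4].c1ccc([C:2]#[N+:9][N-:7]c2cccnc2)cc1`.

As drawn, from left to right, this step is a loss of carbon dioxide from a 1,3,4-oxadiazol-2(3H)-one to a nitrile imine.

The reactant is a five-membered ring with the atoms C6, O4, C2, N9 and N7 in sequence, and N7 is bonded to C6. C6 stands between O4 and N7 and carries a carbonyl oxygen outside the ring. C2 stands between O4 and N9 and carries the phenyl group outside the ring. Written with localised bonds, C2-N9 is a double bond in the ring. N9 has no substituent outside the ring, and its other neighbour is N7. N7 carries the pyridine ring, joined through a ring carbon that is separated from the pyridine nitrogen by one further carbon. None of the five ring atoms bears a hydrogen, and the reactant has no formal charges.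

Two ring bonds break: C2-O4 and N7-C6. Cutting these two bonds divides the ring into two pieces, one holding C6 and O4, the other holding C2, N9 and N7. C6-O4 rises to a double bond, so C6 now bears two doubly bonded oxygens, and this fragment is carbon dioxide. C2-N9 rises to a triple bond, so C2 now bears the phenyl group and N9 alone. N9 carries a formal positive charge, and N7, still singly bonded to N9 and to the pyridine ring, carries a formal negative charge.

Both barriers count from the reactant at its lowest located minimum, at B3LYP-D3(BJ)/def2-SVP in the gas phase, with geometries and harmonic frequencies of that level; in this class one molecule passes through the saddle point.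

Zero-point energy is what a molecule's vibrations keep at absolute zero; a barrier takes in its change from starting point to saddle point.

This reaction's barrier: 52.5 kcal/mol in electronic energy, 49.3 kcal/mol with zero-point energy; the correction is -3.2 kcal/mol.

83 reactions counted for the class: a median correction of -3.3 kcal/mol, four in five between -3.6 kcal/mol and -3.0 kcal/mol.

Taking 3.3 kcal/mol off the electronic barrier of each of these reactions gave the one with zero-point energy to within 0.3 kcal/mol in at least four cases in five: the margin to keep.

52.5 kcal/mol less 3.3 kcal/mol leaves 49.2 kcal/mol; computed: 49.3 kcal/mol; the gap, 0.1 kcal/mol, lies inside the margin.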